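`C/[CH:9]=[CH:5]\CO.N#Cc1cccc([C:4](=[O:6])[O:8][OH:2])c1`

C9-O2, C5-O2 and H2-O6 have to be made, and O2-H2 and O2-O8 have to be broken, in this step: `C/[CH:9]=[CH:5]\CO.N#Cc1cccc([C:4](=[O:6])[O:8][OH:2])c1>>C[C@@H:9]1[C@H:5](CO)[O:2]1.N#Cc1cccc([C:4]([OH:6])=[O:8])c1`.

As drawn, from left to right, this step is an epoxidation of an alkene by a peracid (the Prilezhaev reaction).

On the left, C9 and C5 are the two alkene carbons; C9 carries a methyl group and C5 carries a hydroxymethyl group. In the peracid, O2 is bonded to O8 and to H2, while O8 and the carbonyl oxygen O6 are both bonded to C4. On the right, O2 is bonded to both C9 and C5. That closes a three-membered ring. The former H2 now stands on O6, and the product from the peracid is a carboxylic acid with the cyano group still on its benzene ring. In the drawing, C9-C5 drops to a single bond, O8-C4 rises to a double bond and C4-O6 drops to a single bond.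

What I want from a paper on this step is the barrier with its level beside it. The saddle point and the minima on both sides were optimised at B3LYP-D3(BJ)/def2-SVP, and every other level here is a single point on those geometries. How high is the barrier at each level? And how far does each figure lie from the one at the level of the geometry?

The setting, unless another is named: electronic energy, B3LYP-D3(BJ)/def2-SVP, the gas phase, with a barrier measured from the separated molecules. The starting figure is a barrier of 4.1 kcal/mol at B3LYP-D3(BJ)/def2-SVP in the gas phase, in electronic energy, above the separated molecules. Take the dispersion term away, on the same geometries, and the figure is a barrier of 8.5 kcal/mol at B3LYP/def2-SVP//B3LYP-D3(BJ)/def2-SVP in the gas phase, in electronic energy, above the separated molecules. Then the basis set changes while the dispersion term stays. The figure there comes out as a barrier of 6.5 kcal/mol at B3LYP-D3(BJ)/def2-TZVP//B3LYP-D3(BJ)/def2-SVP in the gas phase, in electronic energy, above the separated molecules. Three further levels remain, each with its own functional. The calculation returns a barrier of 10.1 kcal/mol at PBE0-D3(BJ)/def2-TZVP//B3LYP-D3(BJ)/def2-SVP in the gas phase, in electronic energy, above the separated molecules. Beside it stands a barrier of 13.3 kcal/mol at ωB97X-D/6-311+G(d,p)//B3LYP-D3(BJ)/def2-SVP in the gas phase, in electronic energy, above the separated molecules. The third of them brings a barrier of 16.8 kcal/mol at M06-2X/6-31G(d)//B3LYP-D3(BJ)/def2-SVP in the gas phase, in electronic energy, above the separated molecules.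

Now the overall energy change, the separate molecules on the right against those on the left. The optimised structures give a -54.8 kcal/mol reaction energy at B3LYP-D3(BJ)/def2-SVP in the gas phase, in electronic energy, between the separate, relaxed molecules of the two sides. Beside that come a -54.7 kcal/mol reaction energy at B3LYP/def2-SVP//B3LYP-D3(BJ)/def2-SVP in the gas phase, in electronic energy, between the separate, relaxed molecules of the two sides and a -51.2 kcal/mol reaction energy at B3LYP-D3(BJ)/def2-TZVP//B3LYP-D3(BJ)/def2-SVP in the gas phase, in electronic energy, between the separate, relaxed molecules of the two sides. The remaining three are a -56.6 kcal/mol reaction energy at PBE0-D3(BJ)/def2-TZVP//B3LYP-D3(BJ)/def2-SVP in the gas phase, in electronic energy, between the separate, relaxed molecules of the two sides, a -58.0 kcal/mol reaction energy at ωB97X-D/6-311+G(d,p)//B3LYP-D3(BJ)/def2-SVP in the gas phase, in electronic energy, between the separate, relaxed molecules of the two sides and a -60.9 kcal/mol reaction energy at M06-2X/6-31G(d)//B3LYP-D3(BJ)/def2-SVP in the gas phase, in electronic energy, between the separate, relaxed molecules of the two sides.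

Back to the barrier, with the gaps taken in the order used above. For the dispersion term alone, at B3LYP-D3(BJ)/def2-SVP, in electronic energy, the D3(BJ) dispersion term lowers the barrier, counted from the separated molecules, by 4.4 kcal/mol. For the change of basis set, with B3LYP-D3(BJ)/def2-SVP as the reference, B3LYP-D3(BJ)/def2-TZVP//B3LYP-D3(BJ)/def2-SVP gives a barrier, counted from the separated molecules, that is 2.4 kcal/mol higher, in electronic energy in the gas phase. Turning to the three further levels, with B3LYP-D3(BJ)/def2-SVP as the reference, PBE0-D3(BJ)/def2-TZVP//B3LYP-D3(BJ)/def2-SVP gives a barrier, counted from the separated molecules, that is 6.0 kcal/mol higher, in electronic energy in the gas phase. In the same way, with B3LYP-D3(BJ)/def2-SVP as the reference, ωB97X-D/6-311+G(d,p)//B3LYP-D3(BJ)/def2-SVP gives a barrier, counted from the separated molecules, that is 9.2 kcal/mol higher, in electronic energy in the gas phase. And for the third of them, with B3LYP-D3(BJ)/def2-SVP as the reference, M06-2X/6-31G(d)//B3LYP-D3(BJ)/def2-SVP gives a barrier, counted from the separated molecules, that is 12.7 kcal/mol higher, in electronic energy in the gas phase.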